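`C[NH:9][C@@H:5](C)[C:4](C)(C)[O:6]N`

On C5 of `C[NH:9][C@@H:5](C)[C:4](C)(C)[O:6]N` sit a methylamino group, bound through N9, a methyl group and a hydrogen, and C5 is drawn as a stereocentre; its bonded neighbour C4 carries two methyl groups and an aminooxy group, bound through O6. This open-chain molecule is the reactant of the step that leads to `C[NH:9][C:4](C)(C)[C@@H:5](C)[O:6]N`. What changes in this step is this: a carbon-nitrogen bond forms, a carbon-oxygen bond forms, a carbon-nitrogen bond breaks and a carbon-oxygen bond breaks; the class of this step holds steps that start from one molecule, taken from two public data sets and computed anew, that share one pattern of such changes with it. Of a structure only the changing bonds, and which of them have an atom in common, decide on membership; 10 non-hydrogen atoms is the largest member's size. Nitrogen and oxygen stand on adjacent carbons in the reactant: N9 bears a methyl group and a hydrogen besides C5, and O6 bears an amino group besides C4. All four changing bonds lie among the atoms C4, C5, N9 and O6. The bond C5-N9 breaks and the bond C4-O6 breaks in the same step, and at the saddle point the reacting atoms form a ring of four atoms. The product has C4-N9 and C5-O6 as its new bonds: C4 now bears the methylamino group beside its two methyl groups, and C5 now bears the aminooxy group beside its methyl group and hydrogen. The two groups have exchanged carbons.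
The geometries come from B3LYP-D3(BJ)/def2-SVP; the barriers, electronic energies in the gas phase, count from the minimum at the reactant end of the path. At B3LYP/def2-SVP this step's barrier is 73.8 kcal/mol, at B3LYP-D3(BJ)/def2-SVP 74.7 kcal/mol: a move by +0.9 kcal/mol. In its class, 107 steps computed alike, the same change comes to -0.2 kcal/mol in the median and to between -0.8 kcal/mol and +0.3 kcal/mol in eight of ten: this step lies over the upper end of that span. A small median move, -0.2 kcal/mol: the allowance is what to mind; take the barrier at B3LYP/def2-SVP of a next step computed alike and add the median of its class; the barrier at B3LYP-D3(BJ)/def2-SVP should lie within 0.6 kcal/mol of that: in the class itself that held for eight of ten or more of the steps. This step itself: 73.8 kcal/mol at B3LYP/def2-SVP against 74.7 kcal/mol at B3LYP-D3(BJ)/def2-SVP, 0.9 kcal/mol apart; with the median added 73.6 kcal/mol, 1.1 kcal/mol apart: outside the allowance; for this one step adding the median widens the miss. The 107 steps counted include this step.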